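Let us look at what sits around the reacting atoms in `C[C@@H:5]([CH2:1][N+:9](C)(C)[O-:3])C(=O)N(C)C`. C5 carries a methyl group, the dimethylamide carbonyl and H5. Its neighbour C1 is a methylene end joined to N9. N9 is formally positive and also bears two methyl groups and O3, which is formally negative. On the right of the arrow we draw the alkene `[CH2:1]=[C:5](C)C(=O)N(C)C` and `C[N:9](C)[OH:3]`. Reading across, H5-O3 forms, H5-C5 breaks, C1-N9 breaks, and C5-C1 rises to a double bond.

What might one say before any calculation? The forecaster reasoned that the amide carbonyl on C5 would stabilize partial negative character there as the proton moves to oxygen. It expected a transition state easier to reach than in a plain alkyl case. For the overall energy, the forecaster judged the nitrogen-oxygen dative bond of the reactant to be weak. It expected a strong oxygen-hydrogen bond and a conjugated alkene on the product side, and the reaction should then run moderately downhill.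

Now we need a scale. Unless something else is named, an energy here is an electronic energy at ωB97M-V/def2-TZVP on geometries from B3LYP-D3(BJ)/def2-SVP in the gas phase, and a barrier is counted from the reactant at its lowest located minimum. For the transition state with the amide carbonyl s-cis to the forming C5-C1 double bond, the calculation gives a barrier in electronic energy above the reactant at its lowest located minimum at ωB97M-V/def2-TZVP//B3LYP-D3(BJ)/def2-SVP in the gas phase that comes to 23.1 kcal/mol. On that height, the blind forecast of 25.0 kcal/mol for the barrier in electronic energy above the reactant at its lowest located minimum at ωB97M-V/def2-TZVP//B3LYP-D3(BJ)/def2-SVP in the gas phase came out 1.9 kcal/mol too high, which counts as a hit. Next come the two ends of the step, and here the calculation finds a 9.4 kcal/mol reaction energy in electronic energy between the separate, relaxed molecules of the two sides at ωB97M-V/def2-TZVP//B3LYP-D3(BJ)/def2-SVP in the gas phase. The blind forecast of -6.0 kcal/mol for the reaction energy in electronic energy between the separate, relaxed molecules of the two sides at ωB97M-V/def2-TZVP//B3LYP-D3(BJ)/def2-SVP in the gas phase came out 15.4 kcal/mol too low.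

From where do we count the climb? We have one reactant on the board, so there is no pair of partners to separate. The path itself begins at a minimum of its own, and counting from there we write down a barrier in electronic energy above the minimum at the reactant end of the path at ωB97M-V/def2-TZVP//B3LYP-D3(BJ)/def2-SVP in the gas phase that comes to 23.1 kcal/mol.

Now we leave the structures alone and change the method. Keeping the structures of the saddle point and of the minima on both sides as B3LYP-D3(BJ)/def2-SVP gave them, the barrier in electronic energy above the reactant at its lowest located minimum in the gas phase is 17.7 kcal/mol at B3LYP-D3(BJ)/def2-SVP, 20.7 kcal/mol at B3LYP/6-31G(d), 21.8 kcal/mol at M06-2X/6-31G(d), 19.3 kcal/mol at ωB97X-D/def2-SVP and 23.1 kcal/mol at ωB97M-V/def2-TZVP. Let us take the levels one at a time against the one that made the geometries. Set against B3LYP-D3(BJ)/def2-SVP, B3LYP/6-31G(d)//B3LYP-D3(BJ)/def2-SVP raises the barrier, counted from the reactant at its lowest located minimum, by 3.0 kcal/mol, both in electronic energy in the gas phase. On the same comparison, set against B3LYP-D3(BJ)/def2-SVP, M06-2X/6-31G(d)//B3LYP-D3(BJ)/def2-SVP raises the barrier, counted from the reactant at its lowest located minimum, by 4.2 kcal/mol, both in electronic energy in the gas phase. The third entry on the board reads across in the same way: set against B3LYP-D3(BJ)/def2-SVP, ωB97X-D/def2-SVP//B3LYP-D3(BJ)/def2-SVP raises the barrier, counted from the reactant at its lowest located minimum, by 1.6 kcal/mol, both in electronic energy in the gas phase.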